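Question: Which bonds change when a methyl-substituted tetrazine meets an allylic alcohol, and how high is the barrier of that step?

Answer: The tetrazine `C[c:8]1[n:6][n:1][cH:2][n:4][n:11]1` is a six-membered ring of two carbons and four nitrogens. Each ring carbon has two nitrogen neighbours: C8 lies between N6 and N11 and carries a methyl group, and C2 lies between N1 and N4 and carries a hydrogen. Along either path round the ring, two nitrogens separate C8 from C2. The alkene `C[C:5](CO)=[CH2:10]` has its double bond between C5 and C10. C5 carries a methyl group and a hydroxymethyl group, so it has no hydrogen, while C10 is a methylene end with two hydrogens. The product as drawn is `C[C@@:8]12[N:6]=[N:1][C@@H:2]([N:4]=[N:11]1)[CH2:10][C@@:5]2(C)CO`.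

Setting the two sides against each other gives the bond changes. The alkene adds across the two ring carbons, so the step is a cycloaddition. C8-C5 forms and C2-C10 forms. The methyl-bearing ring carbon is therefore joined to the alkene carbon with two substituents, and the hydrogen-bearing ring carbon is joined to the methylene end. C5-C10 drops to a single bond. Within the tetrazine ring, C8-N11, C8-N6, N1-C2 and N4-C2 each drop to a single bond, while N6-N1 and N11-N4 each rise to a double bond. C8 and C2 end up with four single bonds each and become the bridgeheads of a bicyclic cage. Three bridges of two atoms each link them: N6 and N1, N11 and N4, and C5 and C10. The hydroxyl group stays on its carbon, one atom away from C5, and none of its bonds changes.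

Energies are electronic, at B3LYP-D3(BJ)/def2-SVP; the barrier is counted from the complex of the two partners; each number in a solvent rests on single points at the gas-phase geometries and is set against the gas phase; 0.5 kcal/mol or less counts as about the same. For this addition the calculation finds a barrier of 17.2 kcal/mol in the gas phase. In the conductor-like model acetonitrile lowers the barrier by 0.8 kcal/mol and toluene lowers it by 0.4 kcal/mol: the second counts as about the same as in the gas phase. In SMD acetonitrile raises the barrier by 1.0 kcal/mol and toluene raises it by 2.4 kcal/mol. For toluene SMD leaves the barrier 2.8 kcal/mol above the conductor-like model's, the larger of the two gaps between the models. By charge is meant the IAO charge. The labelled atoms are the ring atoms C8, N6, N1, C2, N4 and N11 and the alkene carbons C5 and C10: at them C8-C5 and C2-C10 form, C5-C10 and the four ring bonds to C8 and C2 drop to a single bond, and N6-N1 and N11-N4 rise to a double bond. Signs aside, the labelled atoms bear about as much charge at the transition state as at the reactant end of the path. In every 100 steps computed alike whose labelled atoms bear about as much charge, signs aside, at the transition state, acetonitrile in the conductor-like model lowers the barrier in 51, raises it in 16 and leaves it about the same in 33: this step belongs to the 51 with the lower barrier; in SMD acetonitrile raises this step's barrier.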